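Bonds to track in `C[Si](C)(C)O[C:5]1=[C:6](Cl)[CH2:7][O:1][C:4](=O)[CH2:8]1>>C[Si](C)(C)O[C:5]([C:6](Cl)=[CH2:7])=[CH2:8].O=[C:4]=[O:1]`: C8-C4, C7-O1, C8-C5, C6-C7, O1-C4 and C5-C6. C8-C4 and C7-O1 break. C8-C5, C6-C7 and O1-C4 each rise to a double bond, and C5-C6 drops to a single bond. Nothing on that list joins two atoms that start out unconnected: the drawn change is two breaks plus changes of bond order.

Now the reactant, `C[Si](C)(C)O[C:5]1=[C:6](Cl)[CH2:7][O:1][C:4](=O)[CH2:8]1`. Its ring has six atoms: C5, C6, C7, O1, C4 and C8. C5 and C6 carry the ring double bond; C5 bears the trimethylsilyloxy group and C6 the chlorine. C7 and C8 are the two methylene carbons, with C7 joined to the ring oxygen O1 and C8 joined to the carbonyl carbon C4. Cutting C8-C4 and C7-O1 takes C4 out with its two oxygens as `O=C=O`. C8, C5, C6 and C7 remain as the carbon chain of the diene `[CH2:7]=[C:6](Cl)[C:5](=[CH2:8])O[Si](C)(C)C`, with the silyloxy group on C5, the chlorine on C6, and methylene ends at C8 and C7.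

The step drawn here, read from left to right, is a retro-hetero-Diels-Alder loss of carbon dioxide from a 3,6-dihydro-2-pyranone to a diene.

The saddle point and the minima on both sides were optimised at B3LYP-D3(BJ)/def2-SVP, and every other level in these notes is a single point on those structures. How high is the barrier at the geometry's own level, and what is the reaction energy? What does each of the other levels give for the same two quantities, and by how much does its barrier differ from the one at the geometry's own level?

Convention for these notes: unless something else is named, an energy here is an electronic energy at B3LYP-D3(BJ)/def2-SVP in the gas phase, and a barrier is counted from the reactant at its lowest located minimum.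

For the step as drawn, the calculation finds a barrier of 32.5 kcal/mol in electronic energy above the reactant at its lowest located minimum at B3LYP-D3(BJ)/def2-SVP in the gas phase. Beside it stands a reaction energy of 3.3 kcal/mol in electronic energy between the separate, relaxed molecules of the two sides at B3LYP-D3(BJ)/def2-SVP in the gas phase. Those two are my reference numbers for everything that comes next.

Now the three single-point levels, one basis set after another.

Opening the row is a barrier of 40.6 kcal/mol in electronic energy above the reactant at its lowest located minimum at M06-2X/6-31G(d)//B3LYP-D3(BJ)/def2-SVP in the gas phase. Its partner is a reaction energy of 6.5 kcal/mol in electronic energy between the separate, relaxed molecules of the two sides at M06-2X/6-31G(d)//B3LYP-D3(BJ)/def2-SVP in the gas phase. Set against B3LYP-D3(BJ)/def2-SVP, M06-2X/6-31G(d)//B3LYP-D3(BJ)/def2-SVP raises the barrier, counted from the reactant at its lowest located minimum, by 8.1 kcal/mol, both in electronic energy in the gas phase.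

The next entry in my notes is a barrier of 38.2 kcal/mol in electronic energy above the reactant at its lowest located minimum at M06-2X/6-311+G(d,p)//B3LYP-D3(BJ)/def2-SVP in the gas phase. Alongside sits a reaction energy of 1.0 kcal/mol in electronic energy between the separate, relaxed molecules of the two sides at M06-2X/6-311+G(d,p)//B3LYP-D3(BJ)/def2-SVP in the gas phase. Set against B3LYP-D3(BJ)/def2-SVP, M06-2X/6-311+G(d,p)//B3LYP-D3(BJ)/def2-SVP raises the barrier, counted from the reactant at its lowest located minimum, by 5.6 kcal/mol, both in electronic energy in the gas phase.

The third entry is a barrier of 39.9 kcal/mol in electronic energy above the reactant at its lowest located minimum at M06-2X/def2-TZVP//B3LYP-D3(BJ)/def2-SVP in the gas phase. With it goes a reaction energy of 0.9 kcal/mol in electronic energy between the separate, relaxed molecules of the two sides at M06-2X/def2-TZVP//B3LYP-D3(BJ)/def2-SVP in the gas phase. Set against B3LYP-D3(BJ)/def2-SVP, M06-2X/def2-TZVP//B3LYP-D3(BJ)/def2-SVP raises the barrier, counted from the reactant at its lowest located minimum, by 7.4 kcal/mol, both in electronic energy in the gas phase.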